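A: In this ring compound, which bonds change along the reaction, and how high is the barrier?

B: Good question, and we can take it slowly. Start at the reactant end of the path, with the molecule as drawn. Here is the whole step, with the reacting atoms labelled: `CO[C:1](=O)[C@@:5]1(C)[CH:2]=[CH:3][C:7](c2ncco2)=[CH:9]1>>CO[C:1](=O)[C@H:9]1[C:5](C)=[CH:2][CH:3]=[C:7]1c1ncco1`.

On the left, the five ring atoms are C5, C2, C3, C7 and C9. C5 is the one ring carbon with no double bond: it carries a methyl group and the ester group, whose carbonyl carbon is C1. C2 and C3 share one ring double bond, C7 and C9 share the other, and C7 bears the oxazole ring. C9 carries a hydrogen.

On the right, the ring is still five-membered, the methyl group is still on C5 and the oxazole ring is still on C7, but the ester group now stands on C9, next to its hydrogen. C5 and C9 are neighbours in the ring, so C1 has moved from one ring atom to the next.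

Reading the two drawings side by side, C1-C5 breaks and C1-C9 forms. In the ring, C5-C2 rises to a double bond, C7-C3 rises to a double bond, C3-C2 drops to a single bond and C9-C7 drops to a single bond.

As drawn, from left to right, this step is a [1,5]-sigmatropic shift of an acyl group around a cyclopentadiene ring.

Two conventions come in here, for all the numbers from now on. What follows is electronic energy at B3LYP-D3(BJ)/def2-SVP in the gas phase wherever nothing else is named, with each barrier counted from the minimum at the reactant end of the path. Bond orders are Wiberg bond orders in the IAO basis and charges are IAO charges.

Now keep your eye on C1, the carbon that changes partners in the ring. At 24% of the stretch of the path in which the bonds change the electronic energy at B3LYP-D3(BJ)/def2-SVP in the gas phase is 11.3 kcal/mol above the minimum at the reactant end of the path, with C1-C9 at 2.19 Å (bond order 0.08), C1-C5 at 1.59 Å (0.84).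

Where does the transition state lie? The transition state comes at 57% of the stretch of the path in which the bonds change. Judged by how far the bond changes have come at the transition state, 48% on average (under 40% early, over 60% late), the transition state is central; the per cent of the stretch says where it lies on the way, which is another measure. Along the path the bonds change in one stage.

How high is that transition state? The climb to it comes out as a 25.9 kcal/mol barrier in electronic energy above the minimum at the reactant end of the path at B3LYP-D3(BJ)/def2-SVP in the gas phase. Beside it stands a 28.5 kcal/mol barrier in electronic energy above the minimum at the reactant end of the path at ωB97M-V/def2-TZVP//B3LYP-D3(BJ)/def2-SVP in the gas phase.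

Then return to C1-C9 and C1-C5. At 75% of the stretch of the path in which the bonds change the electronic energy at B3LYP-D3(BJ)/def2-SVP in the gas phase is 16.7 kcal/mol above the minimum at the reactant end of the path, with C1-C9 at 1.70 Å (bond order 0.73), C1-C5 at 2.07 Å (0.16).

The point at 75% of that stretch is not the path's end: its energy stands 23.7 kcal/mol above the minimum at the product end of the path. For the step the calculation finds a -7.0 kcal/mol reaction energy in electronic energy between the minima at the two ends of the path at B3LYP-D3(BJ)/def2-SVP in the gas phase.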